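`C[C:5]1=[C:2](C2CCC2)[CH2:9][S:6](=O)(=O)[CH2:7]1>>C[C:5]([C:2](C1CCC1)=[CH2:9])=[CH2:7].O=[S:6]=O`

`C[C:5]1=[C:2](F)[CH2:9][S:6](=O)(=O)[CH2:7]1>>C[C:5]([C:2](F)=[CH2:9])=[CH2:7].O=[S:6]=O`

Taken from left to right as drawn, the one reaction is a cheletropic loss of sulfur dioxide from a 3-sulfolene to a diene and so is the other.

The single change between the two structures is the group on C2: a cyclobutyl ring in the cyclobutyl member, a fluorine atom in the fluoro member. Each left-hand side is one molecule, a five-membered ring of four carbon atoms and one sulfur atom. In that ring S6 carries two oxygen atoms and is bonded to the methylene carbons C7 and C9, while C5, which bears a methyl group, is double-bonded to C2. Each right-hand side is two molecules: sulfur dioxide and an open-chain diene. For both members the same bonds change. C9-S6 breaks and C7-S6 breaks, which leaves S6 with its two oxygen atoms alone and opens the ring. C9-C2 rises to a double bond, C5-C7 rises to a double bond, and C2-C5 drops to a single bond, giving the diene methylene ends at C9 and C7. The changed group stands directly on C2 on both sides, an atom with two bonds that change, C9-C2 and C2-C5, and one atom away from the breaking bond C9-S6. On the right-hand side C2 is an inner carbon of the diene.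

Neither the kind of energy nor the level changes: each number is an electronic reaction energy at B3LYP-D3(BJ)/def2-SVP; structures are not part of the comparison: reactants and products are the gas-phase ones in both media; for both members the reaction energy is taken between the separate, relaxed molecules of the two sides, right-hand side less left-hand side; a difference of 1.0 kcal/mol or less is too close to call; above that, the lower reaction energy is the more negative or less positive one.

The reaction energies in the gas phase are 10.4 kcal/mol (the cyclobutyl member) and 5.1 kcal/mol (the fluoro member); the fluoro member's reaction energy is the lower of the two, by 5.3 kcal/mol.

In a conductor-like polarizable continuum model of toluene the cyclobutyl member shows a reaction energy of 12.7 kcal/mol, the fluoro member one of 6.8 kcal/mol; the difference comes to 5.9 kcal/mol, and the lower value belongs to the fluoro member.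

The fluoro member's reaction energy less the cyclobutyl member's equals the energy of an exchange on paper, in which the fluoro member's reaction runs forwards and the cyclobutyl member's backwards.

The shifts from the gas phase to the conductor-like model of toluene are +2.3 kcal/mol (the cyclobutyl member) and +1.7 kcal/mol (the fluoro member); the difference between the two changes by 0.6 kcal/mol, from -5.3 kcal/mol to -5.9 kcal/mol.

In this class, where 365 pairs of 285 reactions are counted, by size, reaction energies shift by 1.7 kcal/mol in the median and differences change by 0.2 kcal/mol; eight in ten differences change by no more than 0.5 kcal/mol; of 269 pairs with a lower member in the gas phase, that member is still the lower in the conductor-like model of toluene in 262, the other one in none, and the call is too close in 7; that count includes this pair.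

For a pair of the class that was not counted, estimate the difference in the conductor-like model of toluene by the one in the gas phase; eight times out of ten the two lie within 0.5 kcal/mol; the lower member stays the lower in 262 of 269 pairs that can be ranked; single reaction energies are shifted at least twice as much, 1.7 kcal/mol against 0.2 kcal/mol in the median; what is measured is the change of medium, not the error of the continuum model.

This pair's own difference changes by 0.6 kcal/mol between the two settings, outside the rule's 0.5 kcal/mol; the fluoro member stays the lower member, in the gas phase and in the conductor-like model of toluene.

How often such an estimate holds was counted on some computed cases of the class; for further cases it may hold less often.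

The gas-phase reaction energies are better taken from ωB97M-V/def2-TZVP, which on the same geometries gives +19.4 kcal/mol for the cyclobutyl member and +15.1 kcal/mol for the fluoro member.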